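`N#C[C@H]1[N:2]([CH3:6])[C@H:1]1[CH3:8]`

The ring in which the bonds change has five atoms: C1, N2, C6, H6 and C8. Four of its links are bonds of the reactant `N#C[C@H]1[N:2]([CH3:6])[C@H:1]1[CH3:8]`, namely C8-C1, the ring bond from C1 to N2, N2-C6 and C6-H6. The fifth side, between H6 and C8, is open at the start.

Reading the whole reaction, `N#C[C@H]1[N:2]([CH3:6])[C@H:1]1[CH3:8]>>[CH4:8].N#C[C@H]1[N+:2]([CH2-:6])=[CH:1]1`, tells what has to happen. The methyl carbon C8 sits on C1 of the three-membered ring, and the other methyl group, C6 with its hydrogen H6, sits on N2. C8-C1 breaks and C6-H6 breaks. C8-H6 forms, and C8 leaves with H6 as methane, `C`. What stays is `[CH2-:6][N+:2]1=[CH:1][C@H]1C#N`, drawn with a positive charge on N2, a negative charge on C6 and a double bond from N2 to C1. The cyano group and the carbon that bears it are drawn the same on both sides.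

Three things are open. How do the three bonds stand at points along the way? Where on the path does the transition state lie? How high is the barrier?

Two conventions come in ahead of the numbers. For the energies, what follows is electronic energy at B3LYP-D3(BJ)/def2-SVP in the gas phase wherever nothing else is named, with each barrier counted from the minimum at the reactant end of the path. For the bonds, the bond orders are of Wiberg's kind, in the IAO basis.

The thing to look at on the way up is the methyl carbon C8, held by C1 on one side and facing H6 on the other. How do its two contacts stand, and what does C6 still hold of H6? The calculation gives a point on the climb: 28% into the stretch of the path in which the bonds change, the electronic energy at B3LYP-D3(BJ)/def2-SVP in the gas phase stands at 73.9 kcal/mol above the minimum at the reactant end of the path; C8-H6 is 1.89 Å long (bond order 0.07), C6-H6 is 1.10 Å long (0.88), C8-C1 is 2.25 Å long (0.79).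

Do the bonds change in separate episodes? According to the calculation, along the path the bonds change in one stage.

Next to look at is H6 itself, which sits between C6 and C8, and the distance from C8 to C1. Where is the top of the path? In the calculation, the transition state lies at 57% of the stretch of the path in which the bonds change. At that place the three bonds can be read side by side: 57% into the stretch of the path in which the bonds change, the electronic energy at B3LYP-D3(BJ)/def2-SVP in the gas phase stands at 98.2 kcal/mol above the minimum at the reactant end of the path; C8-H6 is 1.37 Å long (bond order 0.52), C6-H6 is 1.43 Å long (0.45), C8-C1 is 2.39 Å long (0.36).

How is that position to be judged against the whole course of the bond changes? By the calculation's measure, judged by how far the bond changes have come, the transition state is central.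

The height remains. For the loss of methane from the reactant the calculation gives a 98.2 kcal/mol barrier in electronic energy above the minimum at the reactant end of the path at B3LYP-D3(BJ)/def2-SVP in the gas phase. On the same geometries the second method gives a 105.8 kcal/mol barrier in electronic energy above the minimum at the reactant end of the path at ωB97M-V/def2-TZVP//B3LYP-D3(BJ)/def2-SVP in the gas phase.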